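`N#Cc1cccc([C:4](=[O:6])[SiH3:9])c1`

Notes for later, drawing first. C4 is a carbonyl carbon with the silyl group at Si9, silicon bearing three hydrogens, on one side and an aromatic ring on the other, and that ring carries a cyano group meta to C4: `N#Cc1cccc([C:4](=[O:6])[SiH3:9])c1>>N#Cc1cccc([C:4][O:6][SiH3:9])c1`. The step drawn here, read from left to right, is a 1,2-shift of silicon from carbon to oxygen in an acylsilane.

Left side: one neutral molecule, an acylsilane, with O6 as a carbonyl oxygen joined to C4 by a double bond and Si9 attached to C4 by a single bond. Si9 and O6 are both attached to C4 here, one atom apart, with no bond between them. Right side: again one neutral molecule, this time a carbene, with C4 drawn with two single bonds and no hydrogen, and O6 as a silyl ether oxygen linking C4 to Si9. One bond is new on the product side, Si9-O6. One bond is gone, Si9-C4. C4-O6 drops to a single bond. Counting bond orders at C4, the drawing gives four on the left and two on the right. Neither side carries a formal charge on any atom.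

Everything here is at B3LYP-D3(BJ)/def2-SVP in the gas phase, the geometries and harmonic frequencies too; the two reaction energies told here are taken between the reactant and the product, each at its lowest located minimum, as the product side's energy less the reactant side's; throughout this class one molecule becomes another; each species counts as an ideal gas at 1 atm, 298.15 K. The correction of this step is -0.2 kcal/mol: its reaction energy is 32.7 kcal/mol in electronic energy and 32.5 kcal/mol in free energy. The correction splits into -0.3 kcal/mol from zero-point energy and thermal enthalpy and +0.1 kcal/mol from the entropy term. Taking every class together, over 14,077 computed steps in which one molecule becomes another, none larger than 26 non-hydrogen atoms, the corrections have their median at 0.0 kcal/mol; -1.7 kcal/mol to +2.8 kcal/mol holds four in five; so a step of no known class is estimated by its electronic reaction energy unchanged, with 2.8 kcal/mol as the margin. For the 105 steps counted in this class alone the correction has a median of -0.8 kcal/mol and spans -1.5 kcal/mol to -0.1 kcal/mol in four cases of five; the step told here stands inside that range. To estimate the reaction energy in free energy of a further step of this class, take 0.8 kcal/mol off its electronic reaction energy and allow 0.7 kcal/mol (how far that range reaches from its median); such a margin covers the correction alone and says nothing of how accurate either reaction energy is. On this step the coarser rule adds nothing: 32.7 kcal/mol against 32.5 kcal/mol computed, 0.2 kcal/mol apart, inside the coarser rule's margin of 2.8 kcal/mol. With the class's median instead, 32.7 kcal/mol less 0.8 kcal/mol makes 31.9 kcal/mol, 0.6 kcal/mol away from the computed 32.5 kcal/mol, inside the class's margin of 0.7 kcal/mol; the nearer estimate is the coarser one.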